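`CC/[C:8](C)=[S+:6]/[O-:7].COC(=O)[CH:1]=[CH2:4]>>CC[C@@:8]1(C)[S:6][O:7][C@@H:1](C(=O)OC)[CH2:4]1`

`CC(C)/[C:8](C)=[S+:6]/[O-:7].COC(=O)[CH:1]=[CH2:4]>>COC(=O)[C@H:1]1[O:7][S:6][C@@:8](C)(C(C)C)[CH2:4]1`

Taken from left to right as drawn, the one reaction is a 1,3-dipolar cycloaddition of a sulfine (a thiocarbonyl oxide) to an alkene and so is the other.

Both the ethyl member and the isopropyl member start from the same alkene, methyl acrylate, whose C1 carries the methoxycarbonyl group and whose C4 is a methylene end. On the left-hand side of each reaction stand two separate molecules: that alkene and a sulfine, in which C8 is double-bonded to S6, S6 carries a positive formal charge, and O7, bonded to S6, carries a negative one. C8 of the sulfine also bears a methyl group. On the right-hand side stands one neutral molecule, with a ring of five atoms running C8, S6, O7, C1, C4. Two bonds are new there: C8-C4 and O7-C1. No bond breaks as drawn. C8-S6 drops to a single bond, C4-C1 drops to a single bond, and the formal charges on S6 and O7 are gone. The one group changed from member to member is the group on C8: an ethyl group in the ethyl member, an isopropyl group in the isopropyl member. On each side of both reactions that group stands directly on C8, an atom whose bonds change.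

Both reaction energies are defined alike: the difference between the separate, relaxed molecules of the two sides, with the left-hand side subtracted; two reaction energies within 1.0 kcal/mol of each other are too close to call; otherwise the more negative one is named as the lower; what is compared throughout is the electronic reaction energy at B3LYP-D3(BJ)/def2-SVP; the same structures, those optimised in the gas phase, are used in both media.

The ethyl member's reaction energy in the gas phase amounts to -36.6 kcal/mol, the isopropyl member's to -35.5 kcal/mol; the difference comes to 1.1 kcal/mol, and the lower value belongs to the ethyl member.

The reaction energies in a conductor-like polarizable continuum model of toluene are -34.7 kcal/mol (the ethyl member) and -33.6 kcal/mol (the isopropyl member); the two differ by 1.1 kcal/mol, with the ethyl member the lower.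

Run the isopropyl member's reaction forwards and the ethyl member's backwards, on paper: the energy of that exchange is the isopropyl member's reaction energy less the ethyl member's.

From the gas phase to the conductor-like model of toluene, +1.9 kcal/mol is the shift of the ethyl member's reaction energy and +1.9 kcal/mol that of the isopropyl member's; the difference is +1.1 kcal/mol both times: unchanged to the tenth.

From 376 reactions of this class 480 pairs were formed and counted: a pair's difference changes by a median of 0.3 kcal/mol, against 1.8 kcal/mol for a reaction energy alone, both as sizes; in eight pairs out of ten the change is 0.5 kcal/mol or less; a lower member can be named in the gas phase in 374 pairs: in the conductor-like model of toluene the same member is lower in 364, the other in none, and the call is too close in 10; that count includes this pair.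

On a further pair from this class, no correction is applied: the difference in the gas phase is taken over in the conductor-like model of toluene, and eight times out of ten that misses by 0.5 kcal/mol or less; the ranking is kept in 364 of 374 ranked pairs; one reaction energy alone shifts by 1.8 kcal/mol in the median, at least double the 0.3 kcal/mol of a difference; the accuracy of the continuum model is not what these counts test.

The rule holds exactly here: the difference is the same to the tenth at both settings; in the gas phase as in the conductor-like model of toluene, the lower reaction energy belongs to the ethyl member.

How often such an estimate holds was counted on some computed cases of the class; for further cases it may hold less often.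

A basis as small as def2-SVP describes oxidised sulfur poorly. With the geometries unchanged, a better level, ωB97M-V/def2-TZVP, gives gas-phase reaction energies of -29.2 kcal/mol for the ethyl member and -28.2 kcal/mol for the isopropyl member.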